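Start with the ring of five reacting atoms, and read it off the drawing: `COC(=O)[C:6]#[N+:3][N-:8]C.CCC[C:7]#[C:4]C>>CCC[c:7]1[n:8](C)[n:3][c:6](C(=O)OC)[c:4]1C`. The step drawn here, read from left to right, is a 1,3-dipolar cycloaddition of a nitrile imine to an alkyne. On the left, C6, N3 and N8 make up a chain in one molecule, with a positive charge drawn on N3 and a negative charge on N8. C6 carries the ester group and N8 a methyl group. In the other molecule, C4 and C7 are the two ends of a triple bond, with a methyl group on C4 and a propyl chain on C7. What has to happen to join them? C6-C4 forms and N8-C7 forms, in the same step, and the five atoms close into a ring.

Now for the questions I want you to keep in mind. How high is the barrier of this step? Above what do you count it? Does the number stay put when the method changes? We need a convention before we can talk about energies. The setting, unless another is named: electronic energy, ωB97M-V/def2-TZVP//B3LYP-D3(BJ)/def2-SVP, the gas phase; a barrier is measured from the separated molecules. How high, then? The step faces a 10.1 kcal/mol barrier at ωB97M-V/def2-TZVP//B3LYP-D3(BJ)/def2-SVP in the gas phase, in electronic energy, above the separated molecules.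

Now look at the starting point. Two partners can also form a complex, and that complex is a zero of its own. Count from there, and the same saddle point stands behind a 14.9 kcal/mol barrier at ωB97M-V/def2-TZVP//B3LYP-D3(BJ)/def2-SVP in the gas phase, in electronic energy, above the complex of the two partners. Now move to the level on which the geometries were optimised, and compare the two zeros once more. Counted from the complex of the two partners the barrier in electronic energy at B3LYP-D3(BJ)/def2-SVP in the gas phase is 7.8 kcal/mol higher than counted from the separated molecules. One caution: in a basis of this size each partner borrows the other's basis functions once the two are close, which lowers the complex and the transition state by a few kcal/mol against the separated molecules (basis-set superposition). Keep both zeros in mind as we turn to the method.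

Hold the structures still and change only the level of theory: what do you get? With the saddle point and the minima on both sides kept as optimised at B3LYP-D3(BJ)/def2-SVP, the barrier in electronic energy above the separated molecules in the gas phase comes to 6.0 kcal/mol at B3LYP-D3(BJ)/def2-SVP, 6.3 kcal/mol at PBE0-D3(BJ)/def2-SVP, 9.3 kcal/mol at ωB97X-D/def2-SVP, 12.3 kcal/mol at ωB97X-D/def2-TZVP and 10.1 kcal/mol at ωB97M-V/def2-TZVP. Take these one by one against the geometry's own level. With B3LYP-D3(BJ)/def2-SVP as the reference, PBE0-D3(BJ)/def2-SVP//B3LYP-D3(BJ)/def2-SVP moves the barrier, counted from the separated molecules, by no more than 0.3 kcal/mol, which counts as about the same, in electronic energy in the gas phase. Next in the row, with B3LYP-D3(BJ)/def2-SVP as the reference, ωB97X-D/def2-SVP//B3LYP-D3(BJ)/def2-SVP gives a barrier, counted from the separated molecules, that is 3.3 kcal/mol higher, in electronic energy in the gas phase. And the third comparison: with B3LYP-D3(BJ)/def2-SVP as the reference, ωB97X-D/def2-TZVP//B3LYP-D3(BJ)/def2-SVP gives a barrier, counted from the separated molecules, that is 6.3 kcal/mol higher, in electronic energy in the gas phase.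

Last, the surroundings. What does a solvent continuum do to the count? Four calculations answer that, two for each solvent. Going from the gas phase to a conductor-like polarizable continuum model of acetonitrile at B3LYP-D3(BJ)/def2-SVP, in electronic energy, raises the barrier, counted from the separated molecules, by 2.3 kcal/mol. Alongside it, going from the gas phase to the SMD (solvation model based on density) continuum model of acetonitrile at B3LYP-D3(BJ)/def2-SVP, in electronic energy, raises the barrier, counted from the separated molecules, by 2.7 kcal/mol. For the other solvent, going from the gas phase to a conductor-like polarizable continuum model of toluene at B3LYP-D3(BJ)/def2-SVP, in electronic energy, raises the barrier, counted from the separated molecules, by 1.3 kcal/mol. Alongside that, going from the gas phase to the SMD (solvation model based on density) continuum model of toluene at B3LYP-D3(BJ)/def2-SVP, in electronic energy, raises the barrier, counted from the separated molecules, by 2.0 kcal/mol.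

Where does the step lead? It leads to the closed ring of five atoms in `CCCc1c(C)c(C(=O)OC)nn1C`. The step has a -103.8 kcal/mol reaction energy at B3LYP-D3(BJ)/def2-SVP in the gas phase, in electronic energy, between the minima at the two ends of the path. It also has a -109.1 kcal/mol reaction energy at ωB97M-V/def2-TZVP//B3LYP-D3(BJ)/def2-SVP in the gas phase, in electronic energy, between the minima at the two ends of the path.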